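In `c1ccc([C:5]#[N+:6][CH2-:7])cc1.[CH2:8]=[CH2:9]>>c1ccc([C:5]2=[N:6][CH2:7][CH2:9][CH2:8]2)cc1`, a phenyl ring sits on C5, N6 with its formal positive charge is bonded to C5, and C7 on the other side of N6 is a methylene end with the formal negative charge. The partner `[CH2:8]=[CH2:9]` carries hydrogens alone on C8 and C9. C5-C8 forms and C7-C9 forms, C5-N6 drops to a double bond, and C8-C9 drops to a single bond. The product `c1ccc(C2=NCCC2)cc1` holds a five-membered ring bonded to the phenyl ring. The step drawn here, read from left to right, is a 1,3-dipolar cycloaddition of a nitrile ylide to an alkene.

How high is the barrier of this step, and what becomes of that number as the kind of energy changes? Unless something else is named, an energy here is an electronic energy at ωB97M-V/def2-TZVP on geometries from B3LYP-D3(BJ)/def2-SVP in the gas phase, and a barrier is counted from the separated molecules. The calculation finds a 5.1 kcal/mol barrier in electronic energy above the separated molecules at ωB97M-V/def2-TZVP//B3LYP-D3(BJ)/def2-SVP in the gas phase for this step.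

What does zero-point energy do to that figure? With zero-point energy counted, the step has a 6.6 kcal/mol barrier in electronic energy with zero-point energy above the separated molecules at ωB97M-V/def2-TZVP//B3LYP-D3(BJ)/def2-SVP in the gas phase. Going from electronic energy to electronic energy with zero-point energy at B3LYP-D3(BJ)/def2-SVP in the gas phase raises the barrier, counted from the separated molecules, by 1.5 kcal/mol.

And enthalpy? In enthalpy the step shows a 5.8 kcal/mol barrier in enthalpy above the separated molecules at ωB97M-V/def2-TZVP//B3LYP-D3(BJ)/def2-SVP in the gas phase. Going from electronic energy to enthalpy at B3LYP-D3(BJ)/def2-SVP in the gas phase moves the barrier, counted from the separated molecules, by 0.7 kcal/mol, which counts as about the same.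

What of free energy? As a free energy the step carries a 17.1 kcal/mol barrier in free energy (harmonic, 1 atm) above the separated molecules at ωB97M-V/def2-TZVP//B3LYP-D3(BJ)/def2-SVP in the gas phase. Going from electronic energy to free energy (harmonic, 1 atm) at B3LYP-D3(BJ)/def2-SVP in the gas phase raises the barrier, counted from the separated molecules, by 12.0 kcal/mol.

How do the low modes enter? The treatment of low modes after Grimme gives each vibration an entropy between that of a harmonic oscillator and that of a free rotor, the closer to the rotor the softer the vibration, while zero-point energy and enthalpy stay harmonic. Treated this way, the step has a 17.6 kcal/mol barrier in free energy (low modes after Grimme, 1 atm) above the separated molecules at ωB97M-V/def2-TZVP//B3LYP-D3(BJ)/def2-SVP in the gas phase. Going from electronic energy to free energy (low modes after Grimme, 1 atm) at B3LYP-D3(BJ)/def2-SVP in the gas phase raises the barrier, counted from the separated molecules, by 12.5 kcal/mol.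

What does the standard state add? Taken to the other standard state, the harmonic treatment gives a 15.2 kcal/mol barrier in free energy (harmonic, 1 M) above the separated molecules at ωB97M-V/def2-TZVP//B3LYP-D3(BJ)/def2-SVP in the gas phase. The low-mode treatment gives a 15.7 kcal/mol barrier in free energy (low modes after Grimme, 1 M) above the separated molecules at ωB97M-V/def2-TZVP//B3LYP-D3(BJ)/def2-SVP in the gas phase there.

Where does the step lead? The step has a reaction energy of -77.8 kcal/mol in electronic energy between the minima at the two ends of the path at ωB97M-V/def2-TZVP//B3LYP-D3(BJ)/def2-SVP in the gas phase. The path shows a reaction energy of -71.4 kcal/mol in electronic energy between the minima at the two ends of the path at B3LYP-D3(BJ)/def2-SVP in the gas phase.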